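`Fc1ccc([N:5]=[N+:7]=[N-:6])cc1.COC[CH:9]=[CH2:2]`

One thing changes between my two reactions: the group on N5 of the azide. In `[N-]=[N+]=Nc1ccc(F)cc1` it is a 4-fluorophenyl ring, in `CC(C)(C)N=[N+]=[N-]` a tert-butyl group. The alkene, `C=CCOC`, is identical in both. I write the aryl case out with labels: `Fc1ccc([N:5]=[N+:7]=[N-:6])cc1.COC[CH:9]=[CH2:2]>>COC[C@@H:9]1[N:5](c2ccc(F)cc2)[N:7]=[N:6][CH2:2]1`.

I locate the change. N5 is a reacting atom. The N5-C9 bond forms there. At the other azide end the N6-C2 bond forms. C9-C2 drops to a single bond, and so does N5-N7. The reacting atoms make a ring of five at the transition state. The varied group sits directly on an atom that takes on a new bond.

My questions. What does the swap do to the barrier? What charge does N5 carry at each transition state? Does N6, two atoms away from the group, feel the swap too? Where does each step end?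

I begin with the barrier, and I fix the convention: barriers are counted from the separated molecules; unless something else is named they are given in electronic energy, in the gas phase, at ωB97M-V/def2-TZVP//B3LYP-D3(BJ)/def2-SVP. The computed result is that from the tert-butyl member to the 4-fluorophenyl member the barrier in electronic energy above the separated molecules at ωB97M-V/def2-TZVP//B3LYP-D3(BJ)/def2-SVP in the gas phase goes down by 1.4 kcal/mol, from 19.5 kcal/mol to 18.1 kcal/mol.

Now the two transition states, one feature at a time. As to their place along the path, the transition state is early in both members. Before I read any charge I fix the terms: by bond order is meant the Wiberg bond order in the IAO basis, by charge the IAO charge, at B3LYP-D3(BJ)/def2-SVP.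

N5 bears the group. I ask about it at once. In the calculation, the charge on N5 at the transition state of the tert-butyl member, -0.22 e, is more negative than that at the transition state of the 4-fluorophenyl member, -0.18 e.

Next N6, the far terminus of the azide. There the charge on N6 at the transition state of the 4-fluorophenyl member, -0.16 e, is more positive than that at the transition state of the tert-butyl member, -0.20 e.

That leaves the alkene carbons and the bond changes themselves. On these, the two members are about the same in the mean share of their change in bond order that the two forming bonds have made, the charge on C9, the charge on C2 and the synchronicity, all at the transition state.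

I turn to the end of the step. Both products are five-membered rings with the varied group still attached to nitrogen. For the energy between the two sides, the reaction energy in electronic energy between the separate, relaxed molecules of the two sides at ωB97M-V/def2-TZVP//B3LYP-D3(BJ)/def2-SVP in the gas phase for the 4-fluorophenyl member, -31.1 kcal/mol, is lower than that for the tert-butyl member, -29.5 kcal/mol.

I also check the barrier with the energies of the geometry optimisation itself. There the barrier in electronic energy above the separated molecules at B3LYP-D3(BJ)/def2-SVP in the gas phase for the 4-fluorophenyl member, 11.0 kcal/mol, is lower than that for the tert-butyl member, 12.3 kcal/mol.

One question is left. Which charge on N6 goes with the barrier in this pair?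

In this pair the lower barrier in electronic energy above the separated molecules at ωB97M-V/def2-TZVP//B3LYP-D3(BJ)/def2-SVP in the gas phase goes with the less negative charge on N6 at the transition state.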